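Take a look with me at what sits on the reacting atoms. In `[CH2-:4][N+:5]#[C:3]c1ccccc1` a phenyl ring sits on C3. C3 is joined to N5, and N5 is joined to the methylene end C4. You see a formal positive charge on N5 and a formal negative charge on C4. In `[CH:7]#[C:6]CCOC` you find a triple bond between C6 and C7. C6 carries the methoxyethyl chain, and C7, the terminal carbon, carries a hydrogen. Now put both partners into one line: `c1ccc([C:3]#[N+:5][CH2-:4])cc1.COCC[C:6]#[CH:7]>>COCC[C:6]1=[CH:7][CH2:4][N:5]=[C:3]1c1ccccc1`. The step drawn here, read from left to right, is a 1,3-dipolar cycloaddition of a nitrile ylide to an alkyne.

Read the right-hand side with care. Two bonds form, C3-C6 and C4-C7. The molecule with the phenyl ring brings C3, N5 and C4 to the new ring, and the alkyne brings C6 and C7. The product as drawn holds a five-membered ring. C6-C7 and C3-N5 are each drawn triple on the left and double on the right. The drawing pairs C3 with C6, so the phenyl ring and the methoxyethyl chain stand on neighbouring ring atoms. C4 ends up as a methylene group between N5 and C7, and C7 keeps its hydrogen. You will find no formal charges on the right-hand side.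

We need two conventions for the path. Unless something else is named, an energy here is an electronic energy at B3LYP-D3(BJ)/def2-SVP in the gas phase, and a barrier is counted from the complex of the two partners. The bond orders are of Wiberg's kind, in the IAO basis.

Now keep your eye on C3 and C6, and on C4 and C7. At 25% of the stretch of the path in which the bonds change the electronic energy at B3LYP-D3(BJ)/def2-SVP in the gas phase is 12.8 kcal/mol above the complex of the two partners, with C3-C6 at 2.47 Å (bond order 0.18), C4-C7 at 2.48 Å (0.21).

Where does the transition state lie? The transition state lies at 26% of the stretch of the path in which the bonds change.

How high is the barrier? The calculation finds a barrier of 12.8 kcal/mol in electronic energy above the complex of the two partners at B3LYP-D3(BJ)/def2-SVP in the gas phase. Beside it stands a barrier of 14.3 kcal/mol in electronic energy above the complex of the two partners at ωB97M-V/def2-TZVP//B3LYP-D3(BJ)/def2-SVP in the gas phase.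

And how far have the bond changes come at the transition state? Judged by how far the bond changes have come at the transition state, 20% on average (under 40% early, over 60% late), the transition state is early; the per cent of the stretch says where it lies on the way, which is another measure.

Turn your eye to C3-C6 and C4-C7 once more. At 98% of the stretch of the path in which the bonds change the electronic energy at B3LYP-D3(BJ)/def2-SVP in the gas phase is 67.0 kcal/mol below the complex of the two partners, with C3-C6 at 1.67 Å (bond order 0.97), C4-C7 at 1.56 Å (1.00). The point at 98% of that stretch is not the path's end: its energy stands 15.8 kcal/mol above the minimum at the product end of the path. The calculation gives a reaction energy in electronic energy between the minima at the two ends of the path at B3LYP-D3(BJ)/def2-SVP in the gas phase that comes to -82.8 kcal/mol.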